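Before any energy is trusted, what do the drawn structures say? The reactant is `[H]/N=[CH:7]/[CH:1](N)[C:9](O)=[O:4]`. C1 is the crowded crossroads of the molecule: it carries an amino group, the imine carbon C7 and the carboxyl carbon C9. C9 in turn holds a hydroxyl group and the doubly bonded oxygen O4. C7 is doubly bonded to a nitrogen that bears one hydrogen. The product is `[H]/N=[CH:7]/[O:4]/[C:9](O)=[CH:1]/N`. Here C7 sits on O4, and C1 keeps only its amino group, its hydrogen and C9.

What has to happen to get from one to the other? C1-C7 breaks and C7-O4 forms, so the imine carbon moves from carbon to oxygen. In the same step C1-C9 rises to a double bond and C9-O4 drops to a single bond. At the saddle point the reacting atoms C1, C7, O4 and C9 form a ring of four atoms.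

How high is the barrier of such a shift, and how much does the answer depend on the level that is asked? A convention has to be fixed before any value means something: barriers are counted from the minimum at the reactant end of the path; unless something else is named they are given in electronic energy, in the gas phase, at B3LYP-D3(BJ)/def2-SVP. The saddle point and the minima on both sides of it were optimised at that level, and every other level is a single point on those structures.

With the geometry's own level the calculation finds a barrier in electronic energy above the minimum at the reactant end of the path at B3LYP-D3(BJ)/def2-SVP in the gas phase that comes to 67.4 kcal/mol. Where does the product minimum lie? The same treatment yields a reaction energy in electronic energy between the minima at the two ends of the path at B3LYP-D3(BJ)/def2-SVP in the gas phase that comes to 16.1 kcal/mol.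

What remains once the dispersion term is left out? Then the step has a barrier in electronic energy above the minimum at the reactant end of the path at B3LYP/def2-SVP//B3LYP-D3(BJ)/def2-SVP in the gas phase that comes to 66.6 kcal/mol. Against the starting value, going from B3LYP-D3(BJ)/def2-SVP to B3LYP/def2-SVP//B3LYP-D3(BJ)/def2-SVP, in electronic energy in the gas phase, moves the barrier, counted from the minimum at the reactant end of the path, by 0.8 kcal/mol, which counts as about the same. The product end comes with a reaction energy in electronic energy between the minima at the two ends of the path at B3LYP/def2-SVP//B3LYP-D3(BJ)/def2-SVP in the gas phase that comes to 14.9 kcal/mol.

What does the next level in the series say? Its single points lead to a barrier in electronic energy above the minimum at the reactant end of the path at M06-2X/def2-TZVP//B3LYP-D3(BJ)/def2-SVP in the gas phase that comes to 68.1 kcal/mol. For the difference, going from B3LYP-D3(BJ)/def2-SVP to M06-2X/def2-TZVP//B3LYP-D3(BJ)/def2-SVP, in electronic energy in the gas phase, moves the barrier, counted from the minimum at the reactant end of the path, by 0.7 kcal/mol, which counts as about the same. Between the two ends there is a reaction energy in electronic energy between the minima at the two ends of the path at M06-2X/def2-TZVP//B3LYP-D3(BJ)/def2-SVP in the gas phase that comes to 14.6 kcal/mol.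

One level is still to be asked. It assigns the step a barrier in electronic energy above the minimum at the reactant end of the path at ωB97M-V/def2-TZVP//B3LYP-D3(BJ)/def2-SVP in the gas phase that comes to 70.0 kcal/mol, and to the two ends a reaction energy in electronic energy between the minima at the two ends of the path at ωB97M-V/def2-TZVP//B3LYP-D3(BJ)/def2-SVP in the gas phase that comes to 17.9 kcal/mol. As for the shift, going from B3LYP-D3(BJ)/def2-SVP to ωB97M-V/def2-TZVP//B3LYP-D3(BJ)/def2-SVP, in electronic energy in the gas phase, raises the barrier, counted from the minimum at the reactant end of the path, by 2.6 kcal/mol.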